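Which bonds have to be made, and which broken, in `C[C:6]#[N+:8][CH2-:5].COc1cccc([C:4]#[C:9]C)c1>>COc1cccc([C:4]2=[C:9](C)[CH2:5][N:8]=[C:6]2C)c1`?

The step drawn here, read from left to right, is a 1,3-dipolar cycloaddition of a nitrile ylide to an alkyne.

Two bonds form: C6-C4 and C5-C9. No bond is drawn as breaking outright. C4-C9 is a triple bond on the left and a double bond on the right. The carbon-nitrogen triple bond of the ylide likewise stands as a double bond in the product.

What does each molecule bring to those bonds? The nitrile ylide `[CH2-:5][N+:8]#[C:6]C` offers C5 and C6 as its two reacting ends, with N8 between them. The drawing places a formal positive charge on N8 and a formal negative charge on C5. The alkyne `C[C:9]#[C:4]c1cccc(OC)c1` offers C4 and C9, the two carbons of its triple bond.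

What sits at the four reacting carbons, and which meets which? C5 is a methylene end with two hydrogens, and it bonds to C9, which carries a methyl group. C6 also carries a methyl group, and it bonds to C4, which carries the aryl ring. On that ring, the methoxy group stands meta to C4.

What stands on the right-hand side? There is one molecule, `COc1cccc(C2=C(C)CN=C2C)c1`. Its new ring has five members, one of them a nitrogen, and the drawing gives this molecule no formal charges.

A reaction energy here is the product side's energy less the reactant side's, taken between the separate, relaxed molecules of the two sides; a single level serves throughout, B3LYP-D3(BJ)/def2-SVP in the gas phase, for geometries and harmonic frequencies too; in this class two molecules become one; 298.15 K, every species an ideal gas at 1 atm. This step's reaction energy: -90.0 kcal/mol in electronic energy, -70.0 kcal/mol in free energy; the correction is +20.0 kcal/mol. The entropy term alone comes to +16.3 kcal/mol: the product is one molecule where two moved and turned freely, and that motion is now vibration; the remaining +3.7 kcal/mol of the correction comes from zero-point energy and thermal enthalpy. Leaving the class aside and counting all 22,021 computed steps in which two molecules become one, none larger than 28 non-hydrogen atoms, the corrections have their median at +18.1 kcal/mol; +16.1 kcal/mol to +19.7 kcal/mol holds four in five; for a similar step of a class not counted here: add 18.1 kcal/mol to its electronic reaction energy; margin 2.0 kcal/mol. The margin is too narrow for some kinds of joining, though, whose correction is only about 15 kcal/mol. Set apart as this class, 296 counted steps show a median correction of +19.5 kcal/mol, with +18.7 kcal/mol to +20.5 kcal/mol for four in five; the step told here stands inside that range. On a further step of the class the estimate of the reaction energy in free energy is its electronic reaction energy plus 19.5 kcal/mol, give or take 1.0 kcal/mol, that range's farthest reach from its median; the two margins come from how far the corrections scatter; the error of the level itself is in neither. This step by the coarser rule: -71.9 kcal/mol, against -70.0 kcal/mol from the calculation, a gap of 1.9 kcal/mol, inside that rule's margin of 2.0 kcal/mol. By the class's median, -90.0 kcal/mol plus 19.5 kcal/mol, the estimate for this step is -70.5 kcal/mol: a gap of 0.5 kcal/mol to the computed -70.0 kcal/mol, inside the class's margin of 1.0 kcal/mol; on this step the class's rule is the closer of the two.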